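Start with the enone `[CH2:4]=[CH:1]C(=O)C(C)(C)C`. C1 carries the tert-butyl ketone group and C4 is a bare methylene end. Its partner is a nitrile oxide, `[O-:6][N+:5]#[C:9]Br` in the bromo member and `[CH:9]#[N+:5][O-:6]` in the hydrogen member, and the one thing that differs between them is the group on C9. That group stands directly on a reacting atom: C9 takes a new bond to C4, while O6 takes a new bond to C1. C4-C1 drops to a single bond, C9-N5 drops to a double bond, and a five-membered ring closes, `CC(C)(C)C(=O)[C@H]1CC(Br)=NO1` for the bromo member and `CC(C)(C)C(=O)[C@@H]1CC=NO1` for the hydrogen member.

From the structures alone, the forecaster reasoned that the filled orbital of the dipole meeting the empty orbital of the enone would decide the barrier. It reasoned that bromine on C9 would withdraw electrons through its bonds and make the dipole a poorer donor. The forecaster argued that bromine would also add repulsion and distortion at a carbon that would have to bend out of line. Hydrogen on C9 should leave the smallest dipole with the least to distort. The forecaster expected the hydrogen member to have the lower barrier. It guessed a figure for the gap as well.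

What follows is electronic energy at ωB97M-V/def2-TZVP on geometries from B3LYP-D3(BJ)/def2-SVP in the gas phase wherever nothing else is named, with each barrier counted from the separated molecules. The blind forecast that the hydrogen member would have the lower barrier does not hold: the barrier in electronic energy above the separated molecules at ωB97M-V/def2-TZVP//B3LYP-D3(BJ)/def2-SVP in the gas phase for the hydrogen member, 10.1 kcal/mol, is higher than that for the bromo member, 6.6 kcal/mol. On the size of the gap, the blind forecast of 1.5 kcal/mol for the gap by which the hydrogen member would lie below the other, both barriers taken in electronic energy above the separated molecules at ωB97M-V/def2-TZVP//B3LYP-D3(BJ)/def2-SVP in the gas phase, came out 5.0 kcal/mol too large. With bromine in place of hydrogen on C9, the barrier in electronic energy above the separated molecules at ωB97M-V/def2-TZVP//B3LYP-D3(BJ)/def2-SVP in the gas phase of the bromo member lies 3.5 kcal/mol below that of the hydrogen member.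

Now to each transition state, beginning around the group that was changed. C9 holds that group, and C9-C4 is the new bond at that atom. O6-C1 is the new bond at the other end of the dipole. The charges on C9, O6, C4 and C1 belong to the same inspection. By bond order is meant the Wiberg bond order in the IAO basis, by charge the IAO charge, at B3LYP-D3(BJ)/def2-SVP. The two members are about the same in the mean share of their change in bond order that the two forming bonds have made, the charge on C9, the charge on O6, the charge on C4, the charge on C1 and the synchronicity, all at the transition state. Placed on the path, the transition state is early in both members.

Next comes the other side of the step, the closed ring. The reaction energy in electronic energy between the separate, relaxed molecules of the two sides at ωB97M-V/def2-TZVP//B3LYP-D3(BJ)/def2-SVP in the gas phase for the bromo member, -57.3 kcal/mol, is lower than that for the hydrogen member, -48.6 kcal/mol.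

One last pair of barriers comes from the method behind the geometries. The barrier in electronic energy above the separated molecules at B3LYP-D3(BJ)/def2-SVP in the gas phase for the hydrogen member, 5.1 kcal/mol, is higher than that for the bromo member, 1.4 kcal/mol.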